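Both reactions share one reacting skeleton, drawn for the 4-(methoxycarbonyl)phenyl member as `COC(=O)c1ccc([C:7]#[N+:5][CH-:2][C:3](C)=[CH2:9])cc1>>COC(=O)c1ccc([C:7]2=[N:5][CH:2]=[C:3](C)[CH2:9]2)cc1` and for the 2-fluorophenyl member as `C[C:3](=[CH2:9])[CH-:2][N+:5]#[C:7]c1ccccc1F>>C[C:3]1=[CH:2][N:5]=[C:7](c2ccccc2F)[CH2:9]1`. In each, C7 is triply bonded to N5, N5 is joined to C2, and C2 is joined to C3, which carries a methyl group and the methylene end C9. The drawn product `COC(=O)c1ccc([C:7]2=[N:5][CH:2]=[C:3](C)[CH2:9]2)cc1` holds a five-membered ring, and its 2-fluorophenyl counterpart `C[C:3]1=[CH:2][N:5]=[C:7](c2ccccc2F)[CH2:9]1` holds the same ring. C7-C9 forms in this step. C2-C3 rises to a double bond and C3-C9 drops to a single bond, while C7-N5 is drawn triple in the reactant and double in the product.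

The one change is the aryl group on C7, an atom of the new bond. The change therefore sits on an atom that gains a bond, and the aryl ring is attached there directly. In one member an ester group stands on the ring carbon opposite that attachment; in the other a fluorine stands on a ring carbon next to it.

Three questions are open. How high is the barrier in each member? How does the new bond look at each transition state? Where does each path end?

For all energies that come next, the level is ωB97M-V/def2-TZVP//B3LYP-D3(BJ)/def2-SVP in the gas phase and the energies are given in electronic energy, unless something else is named; a barrier is counted from the reactant at its lowest located minimum. In the calculation, from the 4-(methoxycarbonyl)phenyl member to the 2-fluorophenyl member the barrier in electronic energy above the reactant at its lowest located minimum at ωB97M-V/def2-TZVP//B3LYP-D3(BJ)/def2-SVP in the gas phase goes up by 1.4 kcal/mol, from 10.4 kcal/mol to 11.8 kcal/mol.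

The group was changed on C7, and the bond to ask about is C7-C9. How long is it at each saddle point, and how far has its bond order moved? For that measure, bond orders are Wiberg bond orders in the IAO basis, at B3LYP-D3(BJ)/def2-SVP. Setting the two optimised structures side by side, the two members are about the same in the C7-C9 distance and the share of its change in bond order that C7-C9 has made, all at the transition state. As for the place of the saddle point on the path, the transition state is early in both members.

Now the ends of the two paths, at the ring products drawn above. Here the calculation has the reaction energy in electronic energy between the reactant and the product, each at its lowest located minimum at ωB97M-V/def2-TZVP//B3LYP-D3(BJ)/def2-SVP in the gas phase for the 4-(methoxycarbonyl)phenyl member, -51.0 kcal/mol, and that for the 2-fluorophenyl member, -50.7 kcal/mol, are about the same.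

Does the order of the barriers stay the same when the energies come from the method that produced the geometries? Turning to that method, the barrier in electronic energy above the reactant at its lowest located minimum at B3LYP-D3(BJ)/def2-SVP in the gas phase for the 4-(methoxycarbonyl)phenyl member, 12.6 kcal/mol, is lower than that for the 2-fluorophenyl member, 14.2 kcal/mol.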